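The forecaster saw two drawn molecules, the list of bonds that change and the kind of calculation, and nothing that the calculation gave. The reaction is `O[C:7](O)=[O:9].C[C:2](N)=[O:3]>>C[C:2]1(N)[O:9][C:7](O)(O)[O:3]1`, and partner A is `C[C:2](N)=[O:3]`, which bears C2 and O3, and partner B is `[O:9]=[C:7](O)O`, which bears C7 and O9. Two carbonyl groups meet head to tail. C2-O9 forms and O3-C7 forms, so a ring of four atoms closes, made of two carbons and two oxygens. C2-O3 drops to a single bond, and C7-O9 drops to a single bond.

Where on the path would the transition state lie? The forecaster reasoned that two double bonds traded for single bonds in a small ring should cost energy. It expected the transition state to look like the product and guessed a late position.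

How long would the two new bonds be at that point? The forecaster thought that the amino group of the amide pushes electron density onto O3, and it thought of C7 as the electrophilic centre of the other molecule. It therefore expected the O3-C7 contact to be the closer of the two. The bond from O9 to the amide carbon C2 should still be long in its view.

How high would the barrier be? The forecaster argued that a four-centre addition of two carbonyl groups should be costly, and that the expected energy penalty of the product would come on top. It also expected contacts between the hydroxyl groups and the amide to hold the starting complex together, which would add to a climb counted from that complex.

Now the geometry. The calculation places C2-O9 at 1.92 Å and O3-C7 at 1.65 Å at the transition state, with a single imaginary frequency of 615i cm-1. At the far end it gives a C2-O9 distance of 1.46 Å at the product end of the path and an O3-C7 distance of 1.43 Å.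

What do the bond orders tell about the position? A word on terms: by bond order is meant the Wiberg bond order in the IAO basis, by charge the IAO charge, at B3LYP-D3(BJ)/def2-SVP. According to the calculation, C2-O9 has covered 39% of the way to its product bond order at the transition state, and O3-C7 has covered 63% of the way to its product bond order. On the same count, the two forming bonds have made 51% of their change in bond order on average.

What does the climb cost? A convention is needed here: unless something else is named, an energy here is an electronic energy at M06-2X/def2-TZVP on geometries from B3LYP-D3(BJ)/def2-SVP in the gas phase, and a barrier is counted from the complex of the two partners. The calculation gives a barrier of 51.8 kcal/mol in electronic energy above the complex of the two partners at M06-2X/def2-TZVP//B3LYP-D3(BJ)/def2-SVP in the gas phase. For the step as a whole it gives a reaction energy of 34.2 kcal/mol in electronic energy between the minima at the two ends of the path at M06-2X/def2-TZVP//B3LYP-D3(BJ)/def2-SVP in the gas phase.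

The verdicts can now be taken item by item. On the bond to the amide carbon, the blind forecast of 2.05 Å for C2-O9 at the transition state came out 0.13 Å too long, which counts as a hit. On the other new bond, the forecast of 1.75 Å for O3-C7 came out 0.10 Å too long, which counts as a hit. On the place along the path, the blind forecast that the transition state would be late does not hold: this is a central transition state. On the height, the blind forecast of 44.0 kcal/mol for the barrier in electronic energy above the complex of the two partners at M06-2X/def2-TZVP//B3LYP-D3(BJ)/def2-SVP in the gas phase came out 7.8 kcal/mol too low.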